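In `[CH2:1]=[C:9](OC)[O:8][CH2:4]/[CH:7]=[CH:3]/Cl` the carbon C9 carries a methoxy group, the ether oxygen O8 and, through a double bond, the methylene end C1. O8 is bonded to C4, a methylene carbon, and C4 is bonded to C7, which is joined by a double bond to C3. The chlorine sits on C3, and the double bond C7-C3 is drawn trans. Counting along the chain C1, C9, O8, C4, C7, C3 gives six atoms, and the two ends, C1 and C3, are both alkene carbons, so a ring can close between them.

The change is written `CO[C:9](=[CH2:1])[O:8][CH2:4]/[CH:7]=[CH:3]/Cl>>CO[C:9]([CH2:1][C@H:3](Cl)[CH:7]=[CH2:4])=[O:8]`. C1-C3 forms and O8-C4 breaks in the same step. C9-O8 rises to a double bond, and C9 becomes the carbonyl carbon of an ester group. C4-C7 also rises to a double bond, while C1-C9 and C7-C3 each drop to a single bond. In the product `[CH2:4]=[CH:7][C@@H:3](Cl)[CH2:1][C:9](=[O:8])OC` the carbon C3 is a stereocentre that carries the chlorine, a hydrogen, C1 and C7.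

Both paths make and break exactly these bonds and end in this one product. They go by different names: at the transition state the reacting atoms form a ring of six atoms, a chair on one path and a boat on the other.

The forecaster reasoned that the chair would keep the six atoms staggered and the two partial bonds well apart. It expected the chlorine on C3 and the developing ester group on C9 to sit pseudo-equatorially, and it thought that the trans alkene would make that placement natural. The forecaster argued that the boat would eclipse the two ends of the ring and bring the methoxy group toward the hydrogens on C7 and C4. That flagpole contact should cost energy, and the six-electron array would also be less well aligned. The forecaster judged that this acyclic substrate would offer nothing to favour a boat. The forecaster expected that the chair would have the lower barrier. It expected that the margin would be the usual one for an acyclic rearrangement of this kind, somewhat reduced by the lone pairs on the oxygen and the chlorine softening the eclipsing.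

What follows is electronic energy at ωB97M-V/def2-TZVP on geometries from B3LYP-D3(BJ)/def2-SVP in the gas phase wherever nothing else is named, with each barrier counted from the reactant at its lowest located minimum. The order of the two barriers: the blind forecast that the chair path would have the lower barrier holds: the barrier in electronic energy above the reactant at its lowest located minimum at ωB97M-V/def2-TZVP//B3LYP-D3(BJ)/def2-SVP in the gas phase on the chair path, 25.8 kcal/mol, is lower than that on the boat path, 28.4 kcal/mol. The blind forecast of 3.0 kcal/mol for the gap by which the chair path would lie below the other, both barriers taken in electronic energy above the reactant at its lowest located minimum at ωB97M-V/def2-TZVP//B3LYP-D3(BJ)/def2-SVP in the gas phase, came out 0.4 kcal/mol too large, which counts as a hit.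

At the fork, the chair path is favoured over the boat path, of the paths computed. In numbers, the barrier in electronic energy above the reactant at its lowest located minimum at ωB97M-V/def2-TZVP//B3LYP-D3(BJ)/def2-SVP in the gas phase of the chair path lies 2.6 kcal/mol below that of the boat path.

Both paths share their end points. The reaction energy in electronic energy between the separate, relaxed molecules of the two sides at ωB97M-V/def2-TZVP//B3LYP-D3(BJ)/def2-SVP in the gas phase on the boat path, -36.7 kcal/mol, and that on the chair path, -36.7 kcal/mol, are about the same.

The next question is how the two transition states compare in their bonds and charges. The charges are IAO charges and the bond orders are of Wiberg's kind, in the IAO basis, at B3LYP-D3(BJ)/def2-SVP. The two paths are about the same in the mean share of their change in bond order that the two forming and breaking bonds have made, the charge on C1, the charge on O8, the charge on C4 and the charge on C3, all at the transition state. Along the reaction coordinate, the transition state is early in both paths. Of the two bonds that form and break, O8-C4 is further along than C1-C3 at the chair transition state, and O8-C4 is further along than C1-C3 at the boat transition state. A further quantity sets the two saddle points apart: the synchronicity at the boat transition state, 0.63, is smaller than that at the chair transition state, 0.71.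

A final pair of barriers comes from the method behind the geometries: the barrier in electronic energy above the reactant at its lowest located minimum at B3LYP-D3(BJ)/def2-SVP in the gas phase on the boat path, 22.7 kcal/mol, is higher than that on the chair path, 20.6 kcal/mol.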